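`[CH:9]#[N+:3][O-:5].FC(F)(F)[C:7](C(F)(F)F)=[O:1]`

Two trifluoromethyl groups sit on C7, the carbon of the carbonyl group, and a lone hydrogen sits on C9, the carbon end of the nitrile oxide: `[CH:9]#[N+:3][O-:5].FC(F)(F)[C:7](C(F)(F)F)=[O:1]>>FC(F)(F)[C:7]1(C(F)(F)F)[O:5][N:3]=[CH:9][O:1]1`.

As drawn, from left to right, this step is a 1,3-dipolar cycloaddition of a nitrile oxide to a carbonyl group.

Left side, two molecules: hexafluoroacetone, whose carbonyl oxygen is O1, and the parent nitrile oxide, a chain of C9, N3 and O5 with a triple bond between C9 and N3. That chain carries formal charges, plus on N3 and minus on O5. Right side, one neutral molecule built on a five-membered ring of two carbons, two oxygens and one nitrogen. Two bonds are new: C9-O1 and O5-C7 form, so the carbon end of the chain takes the carbonyl oxygen and the oxygen end takes the carbonyl carbon. Nothing breaks outright. O1-C7 drops to a single bond. C9-N3 drops to a double bond, the one double bond of the ring. Counting bonded neighbours is a quick check on the drawing: C7 has three on the left and four on the right, C9 has two on the left and three on the right, and O1 and O5 each have one on the left and two on the right. Both formal charges are absent on the right.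

Throughout this class two molecules become one; geometries, harmonic frequencies and energies are all computed at B3LYP-D3(BJ)/def2-SVP in the gas phase; each reaction energy is the difference between the separate, relaxed molecules of the two sides: what the product side has, less what the reactant side has. This step's reaction energy is -37.7 kcal/mol in electronic energy and -33.3 kcal/mol with zero-point energy: a correction of +4.4 kcal/mol. Joining two molecules into one turns part of their free motion into vibrations; each vibration holds zero-point energy even at absolute zero, and the product side carries more of that energy. For the 22,029 computed steps of whatever class in which two molecules become one, the largest with 28 non-hydrogen atoms, the median correction is +4.5 kcal/mol, four in five from +3.4 kcal/mol to +5.6 kcal/mol; so a step of no known class is estimated by its electronic reaction energy plus 4.5 kcal/mol, with 1.1 kcal/mol as the margin. That margin comes from the classes counted, most of them cycloadditions, and holds less often outside them. In this class by itself 73 steps are counted: a median correction of +3.8 kcal/mol, with four in five from +3.1 kcal/mol to +4.8 kcal/mol; this step lies inside that range. To estimate the reaction energy with zero-point energy of a further step of this class, add 3.8 kcal/mol to its electronic reaction energy and allow 1.0 kcal/mol, that range's farthest reach from its median; what the margin covers is the correction's spread, not the error of a reaction energy. The coarser rule, worked on this step, gives -33.2 kcal/mol where the calculation has -33.3 kcal/mol: 0.1 kcal/mol apart, inside the coarser rule's margin of 1.1 kcal/mol. With the class known, -37.7 kcal/mol plus 3.8 kcal/mol comes to -33.9 kcal/mol, which leaves 0.6 kcal/mol to the computed -33.3 kcal/mol, inside the class's margin of 1.0 kcal/mol; on this step the rule by the count of molecules is the closer of the two.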